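The bonds to break and to make carry their atom labels in this drawing: `C[C@H:2]1[CH:7]=[C:8](c2cccc(Cl)c2)[CH2:4][N:6]=[N:9]1>>C/[CH:2]=[CH:7]\[C:8](c1cccc(Cl)c1)=[CH2:4].[N:6]#[N:9]`. The starting material is a six-membered ring of four carbons and two nitrogens, and it runs C2, C7, C8, C4, N6, N9 and back to C2. The ring holds two double bonds, one between C7 and C8 and one between N6 and N9. C2 is a stereocentre: it carries a methyl group and one hydrogen, and it is bonded to N9. C7 carries one hydrogen. C8 carries a meta-chlorophenyl group. C4 is a methylene carbon bonded to N6. In the reaction the ring opens at its two carbon-nitrogen bonds: C2-N9 breaks and C4-N6 breaks. N6 and N9 leave as dinitrogen, their N6-N9 bond now a triple bond. On the carbon side, C7-C8 drops to a single bond, C2-C7 rises to a double bond, and C8-C4 rises to a double bond. The product is an open-chain diene, with C4 as a terminal methylene and the new double bond at C2 drawn in the (Z) form.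

This reaction's class has a card (the numbers of one class's reactions, counted together), which rests on 48 reactions of our own computing; each is, as drawn, a retro-Diels-Alder loss of dinitrogen from a 3,6-dihydropyridazine to a diene; these reactions all start from a 3,6-dihydropyridazine with groups beside nitrogen and on the double bond; where a reaction has more than one path, the card counts the one that forms the new stereogenic double bond in the (Z) form. Electronic energies throughout, at ωB97M-V/def2-TZVP//B3LYP-D3(BJ)/def2-SVP in the gas phase; barriers are measured from the minimum at the reactant end of the path. 14.0 kcal/mol is the card's median barrier, and 11.0 kcal/mol to 16.7 kcal/mol holds eight of ten of its barriers. The card checks itself: one member is left out and estimated by the median of the rest, and so each in turn; the mean miss is 2.1 kcal/mol, and 40% of the members are met within two kcal/mol. Left out in its turn, this reaction is given 14.0 kcal/mol. This reaction's own calculation finds a barrier of 16.2 kcal/mol. This barrier lies inside the span in which eight of ten of the card's barriers lie. The estimate stands 2.2 kcal/mol too low, which is about as large as the 2.1 kcal/mol that the card errs by on the mean. The card tells the two breaking bonds by their length: in each of its reactions the shorter one and the longer one; at the saddle point, the shorter breaking bond (C4-N6 here) spans 1.71 Å to 1.84 Å over the card's middle eight tenths, is estimated at 1.80 Å and calculated at 1.82 Å; the longer breaking bond (C2-N9 here) spans 1.85 Å to 1.97 Å over the card's middle eight tenths, is estimated at 1.88 Å and calculated at 1.90 Å.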